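Every bond stays in place through each step, and start and end share one drawing. The first compound is `COc1c[cH:3][c:7](-[n:8]2[c:1]([S:10]C)nn[c:11]2-[c:9]2ccc(Cl)c[cH:5]2)[c:6]([O:2]C)c1`, molecule A; the second is `O=C(Nc1ccc2nccnc2c1)[CH2:13][S:14][c:18]1nc2c([c:12](=[O:23])[n:24]1-[c:21]1[c:17]([O:15][CH3:19])[cH:16]cc[cH:20]1)CCCC2`, molecule B. Both geometries and energies were taken from OrbMol v2, a neural network potential. In each drawing the moving bond joins a ring nitrogen to a carbon of a benzene ring, and that benzene ring holds a methoxy group on a neighbouring carbon. The step, each time, is the passage of two linked aromatic rings through a common plane. The nitrogen rings differ: molecule A has a triazole, whereas molecule B has a pyrimidinone fused to a saturated carbocycle. Each nitrogen ring carries a sulfur atom, with a methyl group on the sulfur of the triazole and, on the sulfur of the pyrimidinone, a chain running through an amide to a quinoxaline.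

Begin with the first drawing and read the four flanking atoms. Around N8-C7 of molecule A, C11 bears an aryl ring, C1 bears a sulfur substituent, C3 bears a hydrogen and C6 bears a methoxy group. Two meetings follow as the benzene ring swings through. In the flat form of molecule A C1 lines up with C3, and C11 with C6. In the starting form the angle between the two ring planes of molecule A is about 65°, at the top of the barrier 6°, in the final form about 65°. Now take each meeting in turn. Where C1 of molecule A passes C3, the nearest approach is S10···H3 at 2.17 Å. At the top of the barrier, where C11 of molecule A meets C6, C9···O2 is down to 2.52 Å. Two further readings complete the geometry. N8-C7 of molecule A goes from 1.42 Å in the starting form to 1.45 Å at the top of the barrier and to 1.42 Å in the final form. In the starting form the angle C11-N8-C7 of molecule A is 129°, at the top of the barrier 133°, in the final form 129°. The motion reaches beyond the moving bond as well. C11-C9 of molecule A turns as well on the way. Gas-phase electronic energy is meant, counted from the starting minimum. The step costs a climb of 22.9 kcal/mol to the saddle point for molecule A. Each barrier comes from one starting conformer only. The end of molecule A lies at 0.0 kcal/mol against the start, which counts as level.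

The second drawing runs through the same sequence. Next to the axis of molecule B, C18 bears a sulfur substituent, C12 bears a carbonyl oxygen, C17 bears a methoxy group and C20 bears a hydrogen. In the flat form of molecule B C18 lines up with C20, and C12 with C17. At the top of the barrier the twist about N24-C21 of molecule B comes to 9°; it is about 70° in the starting form and about 85° in the final form. Where C18 of molecule B passes C20, S14···H20 closes to 2.40 Å at the top of the barrier. At the top of the barrier, where C12 of molecule B meets C17, O23···O15 is down to 2.53 Å. At the top of the barrier the angle C18-N24-C21 of molecule B comes to 122°; it is 121° in the starting form and 121° in the final form. Two side groups move along with the ring. A turn about O15-C17 of molecule B comes with the motion. A turn about C18-S14 of molecule B comes with the motion. The torsion angle N24-C18-S14-C13 of molecule B is -154° at the top of the barrier. The forward climb takes a 33.6 kcal/mol barrier for molecule B, set beside 31.7 kcal/mol for the reverse step of molecule B. The end of molecule B lies 1.9 kcal/mol above the start. The potential approximates ωB97M-V with def2-TZVPD. A further limit attaches to these numbers. A single saddle point was located for each molecule, and more may exist. Which molecule has the higher barrier? Molecule B has the higher barrier, 10.7 kcal/mol above that of molecule A. Read that gap with both drawings in view, sulfur chains and nitrogen rings included. These are different molecules, so a gap in barrier need not come from the axis alone.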